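`[N-:9]=[N+:1]=[O:6].C[Si](C)(C)O[CH:4]=[CH2:7]`

Let us start with what hangs on the atoms we care about. C4 carries an oxygen, and that oxygen carries the trimethylsilyl group; C7 is the bare methylene end of the same double bond. In the nitrous oxide, O6 stands at one end of the chain and N9 at the other, with N1 between them, and the formal charges are plus on N1 and minus on N9. Here is the step as drawn: `[N-:9]=[N+:1]=[O:6].C[Si](C)(C)O[CH:4]=[CH2:7]>>C[Si](C)(C)O[C@@H:4]1[O:6][N:1]=[N:9][CH2:7]1`. As drawn, from left to right, this step is a 1,3-dipolar cycloaddition of nitrous oxide to an alkene. O6-C4 and N9-C7 are the two bonds that form, and O6, N1, N9, C7 and C4 close a ring of five atoms.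

How high is the climb to the saddle point? And when we say "the barrier", which number do we mean? We need a convention before we write anything down. Unless something else is named, an energy here is an electronic energy at ωB97M-V/def2-TZVP on geometries from B3LYP-D3(BJ)/def2-SVP in the gas phase, and a barrier is counted from the separated molecules. The calculation gives a 27.0 kcal/mol barrier in electronic energy above the separated molecules at ωB97M-V/def2-TZVP//B3LYP-D3(BJ)/def2-SVP in the gas phase.

Now we keep the saddle point and change the kind of energy. First on the board goes a 28.2 kcal/mol barrier in electronic energy with zero-point energy above the separated molecules at ωB97M-V/def2-TZVP//B3LYP-D3(BJ)/def2-SVP in the gas phase. Next to it we write a 27.3 kcal/mol barrier in enthalpy above the separated molecules at ωB97M-V/def2-TZVP//B3LYP-D3(BJ)/def2-SVP in the gas phase. Then we add a 39.4 kcal/mol barrier in free energy (harmonic, 1 atm) above the separated molecules at ωB97M-V/def2-TZVP//B3LYP-D3(BJ)/def2-SVP in the gas phase. The treatment of low modes after Grimme gives each vibration an entropy between that of a harmonic oscillator and that of a free rotor, closer to the rotor the softer the vibration, while zero-point energy and enthalpy stay harmonic. With it we reach a 39.7 kcal/mol barrier in free energy (low modes after Grimme, 1 atm) above the separated molecules at ωB97M-V/def2-TZVP//B3LYP-D3(BJ)/def2-SVP in the gas phase. The standard state comes last among the kinds, with a 37.5 kcal/mol barrier in free energy (harmonic, 1 M) above the separated molecules at ωB97M-V/def2-TZVP//B3LYP-D3(BJ)/def2-SVP in the gas phase and a 37.8 kcal/mol barrier in free energy (low modes after Grimme, 1 M) above the separated molecules at ωB97M-V/def2-TZVP//B3LYP-D3(BJ)/def2-SVP in the gas phase.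

Next we hold the geometries still and swap the method. On the geometries optimised at B3LYP-D3(BJ)/def2-SVP, the saddle point's and those of the minima on both sides, the barrier in electronic energy above the separated molecules in the gas phase comes to 20.0 kcal/mol at B3LYP-D3(BJ)/def2-SVP, 23.6 kcal/mol at B3LYP-D3(BJ)/def2-TZVP, 23.7 kcal/mol at PBE0-D3(BJ)/def2-TZVP and 27.0 kcal/mol at ωB97M-V/def2-TZVP. Set against the starting point, in electronic energy in the gas phase, the change from B3LYP-D3(BJ)/def2-SVP to B3LYP-D3(BJ)/def2-TZVP//B3LYP-D3(BJ)/def2-SVP raises the barrier, counted from the separated molecules, by 3.6 kcal/mol. In the same way, in electronic energy in the gas phase, the change from B3LYP-D3(BJ)/def2-SVP to PBE0-D3(BJ)/def2-TZVP//B3LYP-D3(BJ)/def2-SVP raises the barrier, counted from the separated molecules, by 3.7 kcal/mol.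

Last come the continuum media. Going from the gas phase to a conductor-like polarizable continuum model of acetonitrile at B3LYP-D3(BJ)/def2-SVP, in electronic energy, moves the barrier, counted from the separated molecules, by 0.5 kcal/mol, which counts as about the same. With the second model of that solvent, going from the gas phase to the SMD (solvation model based on density) continuum model of acetonitrile at B3LYP-D3(BJ)/def2-SVP, in electronic energy, lowers the barrier, counted from the separated molecules, by 2.7 kcal/mol. Turning to the other solvent, going from the gas phase to a conductor-like polarizable continuum model of toluene at B3LYP-D3(BJ)/def2-SVP, in electronic energy, moves the barrier, counted from the separated molecules, by 0.2 kcal/mol, which counts as about the same. In the final entry, going from the gas phase to the SMD (solvation model based on density) continuum model of toluene at B3LYP-D3(BJ)/def2-SVP, in electronic energy, lowers the barrier, counted from the separated molecules, by 1.9 kcal/mol.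

Where does the step lead? The path ends with a reaction energy of -7.3 kcal/mol in electronic energy between the minima at the two ends of the path at B3LYP-D3(BJ)/def2-SVP in the gas phase. The step closes with a reaction energy of -13.1 kcal/mol in electronic energy between the minima at the two ends of the path at ωB97M-V/def2-TZVP//B3LYP-D3(BJ)/def2-SVP in the gas phase.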